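`C1COC(C[CH2:7][N+:3]#[C-:1])O1`

A: Two bonds at C7 have to change: C7-N3 breaks and C7-C1 forms. The labelled reaction is `C1COC(C[CH2:7][N+:3]#[C-:1])O1>>C1COC(C[CH2:7][C:1]#[N:3])O1`.

B: What surrounds those atoms in the reactant?

A: In `[C-:1]#[N+:3][CH2:7]CC1OCCO1`, C7 is a methylene carbon bonded to N3, and N3 carries a triple bond to C1. C1 is a terminal atom, bonded to N3 alone. As drawn, N3 bears a formal plus charge and C1 a formal minus charge. On its other side, C7 is bonded to a second methylene carbon, and that carbon is bonded to the ring.

B: Which ring?

A: A five-membered ring with two oxygens. The chain hangs on the ring carbon that stands between those two oxygens.

B: And the other end of the reaction?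

A: In `[N:3]#[C:1][CH2:7]CC1OCCO1`, C7 is bonded to C1, C1 carries the triple bond to N3, and N3 is now the terminal atom. The drawing has no formal charges left. Every other bond stands the same in both drawings.

A: As drawn, from left to right, this step is a rearrangement of an isocyanide to a nitrile.

B: Then the open questions are these. How high is the barrier? Where on the path does the transition state lie? And do C7-N3 and C7-C1 change together or one after the other?

A: Let us walk the path from the reactant end. The level is B3LYP-D3(BJ)/def2-SVP in the gas phase and the energies are given in electronic energy, unless something else is named; a barrier is counted from the minimum at the reactant end of the path. By bond order is meant the Wiberg bond order in the IAO basis.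

B: Good. Take C7 and its two partners, C1 and N3. Where do they stand at the opening of the stretch in which the bonds change?

A: Around C7, 1% into the stretch of the path in which the bonds change, the electronic energy at B3LYP-D3(BJ)/def2-SVP in the gas phase stands at 17.9 kcal/mol above the minimum at the reactant end of the path; C7-C1 is 2.31 Å long (bond order 0.06), C7-N3 is 1.48 Å long (0.92).

B: Now the top of the path. Where does the transition state lie, and how high is it?

A: The transition state comes at 58% of the stretch of the path in which the bonds change. Judged by how far the bond changes have come, the transition state is central. The climb to it comes to a 43.5 kcal/mol barrier in electronic energy above the minimum at the reactant end of the path at B3LYP-D3(BJ)/def2-SVP in the gas phase, beside a 38.0 kcal/mol barrier in electronic energy above the minimum at the reactant end of the path at ωB97M-V/def2-TZVP//B3LYP-D3(BJ)/def2-SVP in the gas phase.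

B: Are there any stages to tell apart along the way?

A: The path has a single stage.

B: Then take the two bonds one at a time. Where does each reach the midpoint of its change?

A: C7-N3 reaches half of its change at 51% of the stretch of the path in which the bonds change. C7-C1 reaches half of its change at 58% of that stretch.

B: What is there to see at C7 on the far side of the transition state?

A: The same two contacts are the ones to look at: 75% into the stretch of the path in which the bonds change, the electronic energy at B3LYP-D3(BJ)/def2-SVP in the gas phase stands at 38.1 kcal/mol above the minimum at the reactant end of the path; C7-C1 is 1.68 Å long (bond order 0.78), C7-N3 is 2.05 Å long (0.22). The point at 75% of that stretch is not the path's end: its energy stands 58.2 kcal/mol above the minimum at the product end of the path. The calculation gives a reaction energy of -20.1 kcal/mol in electronic energy between the minima at the two ends of the path at B3LYP-D3(BJ)/def2-SVP in the gas phase.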